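Here is the reaction as drawn: `Cc1ccc([C:1]2=[CH:6][CH:3]=[CH:7][C@@:2]2(C)[CH:5]=O)cc1>>Cc1ccc([C@:1]2([CH:5]=O)[CH:6]=[CH:3][CH:7]=[C:2]2C)cc1`. Which groups sit on the atoms that react? Look at the five-membered carbon ring of the reactant, `Cc1ccc([C:1]2=[CH:6][CH:3]=[CH:7][C@@:2]2(C)[CH:5]=O)cc1`. C2 is its one saturated ring atom, and it carries a methyl group and a formyl group, whose carbon is C5. Next door, C1 carries a para-tolyl group and no hydrogen. C1 is doubly bonded to C6, C6 is singly bonded to C3, C3 is doubly bonded to C7, and C7 closes the ring onto C2. Each of C6, C3 and C7 bears one hydrogen. As drawn, from left to right, this step is a [1,5]-sigmatropic shift of an acyl group around a cyclopentadiene ring.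

What changes between these atoms? Begin at the formyl carbon. C5-C2 breaks and C5-C1 forms: the formyl group leaves C2 for its ring neighbour C1. The hydrogen and the oxygen on C5 are drawn the same on both sides. And the ring? Its double bonds change places. C1-C6 drops to a single bond, and C3-C7 drops to a single bond. C6-C3 rises to a double bond, and C2-C7 rises to a double bond. What is new in the product, `C[C:2]1=[CH:7][CH:3]=[CH:6][C@@:1]1([CH:5]=O)c1ccc(C)cc1`? C1 is now the saturated ring atom, bearing the formyl group as well as its para-tolyl group, and C2, with its methyl group, is now a doubly bonded ring atom.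

Electronic energies in the gas phase, barriers from the reactant at its lowest located minimum; both levels on geometries from B3LYP-D3(BJ)/def2-SVP. Between B3LYP-D3(BJ)/def2-SVP and ωB97M-V/def2-TZVP this step's barrier moves by -0.6 kcal/mol: from 17.3 kcal/mol to 16.7 kcal/mol. That move has a median of +2.2 kcal/mol in its class (60 steps computed alike) and runs from 0.0 kcal/mol to +3.2 kcal/mol in eight of ten: this step lies under the lower end of that span. In eight of ten or more of these steps the class's median, added to the barrier at B3LYP-D3(BJ)/def2-SVP, gave the barrier at ωB97M-V/def2-TZVP to within 2.2 kcal/mol: on a next step of the class computed alike allow for that much. Tried on this step: 19.5 kcal/mol expected, 16.7 kcal/mol found at ωB97M-V/def2-TZVP: off by 2.8 kcal/mol, outside the allowance.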